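Look for the bonds that have to be made and broken in `CC[CH:6]=[N+:8]=[N-:4].FC(F)(F)[C:3]#[CH:9]>>CC[C@H:6]1[N:8]=[N:4][CH:9]=[C:3]1C(F)(F)F`. The step drawn here, read from left to right, is a 1,3-dipolar cycloaddition of a diazo compound to an alkyne. What has to be made? Two new bonds, C6-C3 and N4-C9. What has to be broken? On the drawing, no atom leaves its partner: C6-N8 drops to a single bond, and C3-C9, a triple bond on the left, is a double bond on the right. Now take the two molecules on the left. In the diazo compound, C6 carries one hydrogen and an ethyl group and is doubly bonded to N8, which bears a formal positive charge, while the end atom N4 bears a formal negative charge. What about the alkyne? It is a terminal one: C9 carries a hydrogen, and C3 carries the trifluoromethyl group. And on the right? You have one molecule, with a ring of five atoms running C6, N8, N4, C9, C3. Inside that ring you find two double bonds, one between N8 and N4 and one between C3 and C9, and the formal charges are gone. C6 now has four different neighbours, namely hydrogen, the ethyl group, N8 and C3, and the drawing gives it one definite configuration. The comparison is of electronic energies in the gas phase; the geometries come from B3LYP-D3(BJ)/def2-SVP and stay the same at both levels; reaction energies are differences between the separate, relaxed molecules of the two sides. At B3LYP-D3(BJ)/def2-SVP this step's reaction energy is -63.3 kcal/mol; at B3LYP-D3(BJ)/def2-TZVP it is -56.7 kcal/mol; that is a shift of +6.6 kcal/mol. Among the 479 steps counted for this class, the same change of level shifts the reaction energy by +5.4 kcal/mol in the median, by +4.5 kcal/mol to +7.5 kcal/mol in eight of ten; among those counted, this step lies inside that span. Given a further step of the class, add 5.4 kcal/mol to the value at B3LYP-D3(BJ)/def2-SVP, and the result estimates that step's reaction energy at B3LYP-D3(BJ)/def2-TZVP, give or take 2.1 kcal/mol, as far as that span reaches from the median; the margin is on the shift between the two levels alone, not on how accurate either level is. This step by the rule: -63.3 kcal/mol plus 5.4 kcal/mol comes to -57.9 kcal/mol; the value computed at B3LYP-D3(BJ)/def2-TZVP is -56.7 kcal/mol; the difference, 1.2 kcal/mol, is inside the margin.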